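Fluoro member: `F[C:5]([CH:7]=[C:2]=[O:8])=[O:1].C[C:6]#[CH:9]>>C[c:6]1[c:2](=[O:8])[cH:7][c:5](F)[o:1][cH:9]1`

Cyclopentyl member: `C1CCC([C:5]([CH:7]=[C:2]=[O:8])=[O:1])C1.C[C:6]#[CH:9]>>C[c:6]1[c:2](=[O:8])[cH:7][c:5](C2CCCC2)[o:1][cH:9]1`

Taken from left to right as drawn, each of the two reactions is a [4+2] cycloaddition of an alpha-oxoketene with an alkyne to a 4H-pyran-4-one.

The single change between the two reactions is the group on C5: a fluorine atom in the fluoro member, and in the cyclopentyl member a cyclopentyl ring joined through one of its ring carbons. On the left-hand side of each reaction stand two molecules. One is the alpha-oxoketene, in which C5 is a carbonyl carbon double-bonded to O1 and single-bonded to C7, and C7 is double-bonded to C2, the ketene carbon that carries O8. The other is propyne, with the triple bond C6-C9, a methyl group on C6 and a hydrogen on C9. On the right-hand side stands one molecule, a six-membered ring of O1, C5, C7, C2, C6 and C9, with O8 as the carbonyl oxygen on C2. Two bonds form in each reaction, O1-C9 and C2-C6, and they close the ring; no bond between two of these atoms is gone. C5-C7 rises to a double bond, O1-C5 drops to a single bond, C7-C2 drops to a single bond, and C6-C9 is a double bond on the right. The changed group sits on C5 on both sides. C5 is an atom whose bonds change, and it is an end of neither new bond; on the right it stands in the ring next to O1, an end of O1-C9.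

The same structures, those optimised at B3LYP-D3(BJ)/def2-SVP, are used at both levels; what is compared throughout is the electronic reaction energy in the gas phase; either member's reaction energy is a difference between the separate, relaxed molecules of the two sides: right-hand side less left-hand side; lower means further towards the negative; at 1.0 kcal/mol or less apart, two reaction energies are too close to call. The reaction energies at B3LYP/def2-SVP are -42.8 kcal/mol (the fluoro member) and -57.2 kcal/mol (the cyclopentyl member): the cyclopentyl member is lower in reaction energy by 14.4 kcal/mol. The fluoro member has a reaction energy of -48.5 kcal/mol at B3LYP-D3(BJ)/def2-SVP, the cyclopentyl member one of -62.3 kcal/mol: a difference of 13.8 kcal/mol, and the cyclopentyl member lies lower. On paper, the cyclopentyl member's reaction forwards and the fluoro member's backwards add up to an exchange, whose energy is the cyclopentyl member's reaction energy less the fluoro member's. The shifts from B3LYP/def2-SVP to B3LYP-D3(BJ)/def2-SVP are -5.7 kcal/mol (the fluoro member) and -5.1 kcal/mol (the cyclopentyl member); the difference between the two changes by 0.6 kcal/mol, from -14.4 kcal/mol to -13.8 kcal/mol. For this class the count runs over 335 pairs, which draw on 231 reactions: a pair's difference changes by a median of 0.3 kcal/mol, against 6.0 kcal/mol for a reaction energy alone, both as sizes; in eight pairs out of ten the change is 0.9 kcal/mol or less; 229 pairs can be ranked at B3LYP/def2-SVP, and at B3LYP-D3(BJ)/def2-SVP the ranking is unchanged in 213, reversed in none and lost, as too close, in 16; the pairs counted for the class include this pair. If a pair is a new one of this class, estimate the difference at B3LYP-D3(BJ)/def2-SVP by the one at B3LYP/def2-SVP; eight times out of ten the two lie within 0.9 kcal/mol; the ranking is kept in 213 of 229 ranked pairs; for a single reaction energy the median shift is 6.0 kcal/mol: at least twice a difference's 0.3 kcal/mol; the counts compare one setting with the other and give no verdict on either level. For this pair the rule is off by 0.6 kcal/mol, a miss within the 0.9 kcal/mol that covers eight pairs in ten; at B3LYP/def2-SVP as at B3LYP-D3(BJ)/def2-SVP, the lower reaction energy belongs to the cyclopentyl member.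

How often such an estimate holds was counted on some computed cases of the class; for further cases it may hold less often.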